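On seeing `C=CN=C=N` drawn next to `[H]/N=C1/C2CN12`, the forecaster thought of a chain folding up into a small cage. The drawn structures say this much. In the labelled reactant `N=[C:6]=[N:8][CH:7]=[CH2:2]` the atoms C2, C7, N8 and C6 follow one another in an open chain. In the product `[H]/N=[C:6]1\[N:8]2[CH2:2][CH:7]12` there are two three-membered rings that share the edge between N8 and C7, and C6 still carries its imine nitrogen outside the rings. To get there, C7-C6 forms and C2-N8 forms.

The forecaster reasoned that a closure of this kind across a four-atom chain should be electronically disfavoured. It also reasoned that the molecule would have to pay for two fused small rings and for the distortion at the two bridgehead atoms. The forecaster argued that the cumulated unit would be reluctant to bend and that the vinyl group would have nothing on it to polarise the closure. From all this it expected a high barrier. The forecaster judged that the product should lie well above the reactant, so the transition state should look like the product and come late. The two new bonds were expected to close nearly in step, both already rather short at the saddle point. The carbon-carbon contact was expected to be slightly the more advanced, since the forecaster pictured C6 and C7 as already tied together through N8 and drawn closer by the bending of the cumulene.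

Now the geometry of the computed saddle point, where the reacting atoms form a ring of four. The carbon-carbon contact comes out as a C7-C6 distance of 1.51 Å at the transition state, to be set beside a C7-C6 distance of 1.44 Å at the product end of the path. The blind forecast of 1.90 Å for C7-C6 at the transition state was 0.39 Å too long. The carbon-nitrogen contact is the other new bond, and the optimised structure has a C2-N8 distance of 2.17 Å, against a C2-N8 distance of 1.48 Å at the product end of the path. For this distance, the blind forecast of 1.95 Å for C2-N8 at the transition state was 0.22 Å too short.

Lengths are one yardstick, and bond orders are another. A word on definitions: the charges are IAO charges and the bond orders are of Wiberg's kind, in the IAO basis, at B3LYP-D3(BJ)/def2-SVP. By that yardstick the bond order of C7-C6 at the transition state, 0.83, is larger than that of C2-N8, 0.45. The two bonds of the old chain that give up order stand at a bond order of 1.42 for C7-C2 at the transition state and a bond order of 1.35 for N8-C6. Counted as progress, C7-C6 has covered 82% of the way to its product bond order, whereas C2-N8 has covered 44% of the way to its product bond order. The two new bonds are thus further out of step than the forecaster expected. As for the sequence, along the path C7-C6 changes before C2-N8, and the path runs in one stage. The charges shift as well: the terminal vinyl carbon carries -0.32 e on C2 at the reactant end of the path and -0.12 e on C2 at the transition state, and the central carbon of the cumulene carries 0.35 e on C6 at the reactant end of the path and 0.26 e on C6 at the transition state. Over both new bonds, on average the two forming bonds stand at 63% of their change in bond order. On where the saddle point lies along the path: the blind forecast that the transition state would be late holds: the saddle point is late.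

That leaves the energies, and their convention needs saying once: the level is ωB97M-V/def2-TZVP//B3LYP-D3(BJ)/def2-SVP in the gas phase and the energies are given in electronic energy, unless something else is named; a barrier is counted from the minimum at the reactant end of the path. The cage itself is reached with a reaction energy in electronic energy between the minima at the two ends of the path at ωB97M-V/def2-TZVP//B3LYP-D3(BJ)/def2-SVP in the gas phase that comes to 37.0 kcal/mol. For the climb to the saddle point three functionals were tried on the same geometries. The functional used for the geometry itself gives a barrier in electronic energy above the minimum at the reactant end of the path at B3LYP-D3(BJ)/def2-SVP in the gas phase that comes to 72.9 kcal/mol. A second functional returns a barrier in electronic energy above the minimum at the reactant end of the path at M06-2X/def2-TZVP//B3LYP-D3(BJ)/def2-SVP in the gas phase that comes to 68.9 kcal/mol. The third yields a barrier in electronic energy above the minimum at the reactant end of the path at ωB97M-V/def2-TZVP//B3LYP-D3(BJ)/def2-SVP in the gas phase that comes to 67.6 kcal/mol. Against that value, the blind forecast of 52.0 kcal/mol for the barrier in electronic energy above the minimum at the reactant end of the path at ωB97M-V/def2-TZVP//B3LYP-D3(BJ)/def2-SVP in the gas phase was 15.6 kcal/mol too low.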